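In `COC(=O)C[C:3](=[CH2:7])[CH-:5][N+:9]#[C:8]C>>COC(=O)C[C:3]1=[CH:5][N:9]=[C:8](C)[CH2:7]1`, C8 carries a methyl group and is triply bonded to N9, which holds a formal positive charge. C5 is the neighbour of N9 on its other side; it bears one hydrogen and the formal negative charge, and it links N9 to C3. C3 has no hydrogen: it is doubly bonded to the terminal methylene carbon C7, and its third substituent is a methylene group that leads on to the methyl ester, whose carbonyl carbon stands two bonds from C3. The reactant is an open-chain molecule with no net charge, and its reacting atoms run in the order C7, C3, C5, N9, C8, with a terminal carbon at each end of that sequence. C8-C7 forms and joins these two ends. In the same step, C3-C7 drops to a single bond, C5-C3 rises to a double bond, and C8-N9 goes from a triple to a double bond. The product carries no formal charges and holds a new five-membered ring with one nitrogen atom in it. C7 is now a ring methylene group between C3 and C8.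

This reaction's class has a card (the numbers of one class's reactions, counted together), which rests on 53 reactions of our own computing; each is, as drawn, a 1,5-electrocyclisation of a C-vinyl nitrile ylide; they all start from a nitrile ylide with a prop-1-en-2-yl group on the carbanion carbon and a carbon group on the nitrile carbon, a C-vinyl nitrile ylide with methyl on the nitrile carbon and a group on the inner carbon of the vinyl group or a C-vinyl nitrile ylide with a para-substituted phenyl ring on the nitrile carbon. A barrier counts from the minimum at the reactant end of the path; all energies are electronic, at ωB97M-V/def2-TZVP//B3LYP-D3(BJ)/def2-SVP in the gas phase. The barriers on the card centre on a median of 9.9 kcal/mol and, for eight of ten, stay between 9.1 kcal/mol and 10.8 kcal/mol. With each member left out in turn, the median of the others misses its barrier by 0.6 kcal/mol on the mean and comes within two kcal/mol for 100% of them. For this reaction the estimate, the median of the other members, is 9.9 kcal/mol. Computed, this reaction's barrier comes to 9.9 kcal/mol. That lies inside the span of the card's middle eight tenths. Estimate and calculation agree to the tenth, where the card's mean error is 0.6 kcal/mol. At the saddle point, C8-C7 spans 2.43 Å to 2.46 Å over the card's middle eight tenths, is estimated at 2.45 Å and calculated at 2.44 Å.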